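`COC(=O)c1ccc(/[N:1]=[C:4](\C)[O:7][C:8](C)=O)cc1`

A: On the left N1 carries the aryl ring with its para methyl ester and is double-bonded to C4. C4 bears a methyl group and O7, and O7 carries the acetyl carbon C8. The step as drawn: `COC(=O)c1ccc(/[N:1]=[C:4](\C)[O:7][C:8](C)=O)cc1>>COC(=O)c1ccc([N:1]([C:4](C)=[O:7])[C:8](C)=O)cc1`.

B: Which bonds change?

A: N1-C8 forms and O7-C8 breaks, while C4-O7 rises to a double bond and C4-N1 drops to a single bond. The step drawn here, read from left to right, is a Mumm rearrangement.

B: What would one say of the barrier from the structures alone?

A: The forecaster pictured the nitrogen lone pair attacking C8 as O7 departs. It reasoned that both atoms must approach C8 from nearly the same side, far from the ideal trajectory. That should push the barrier above that of an ordinary acyl substitution. The para ester group should pull electron density from N1 and weaken it as a nucleophile, which should raise the barrier further. The forecaster judged C8 a reasonably electrophilic carbonyl carbon.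

B: And the energy of the whole step?

A: The forecaster argued that the product gains conjugation between nitrogen and both acyl groups, plus a strong carbonyl at C4. It reasoned that a carbon-nitrogen single bond and a carbon-oxygen double bond should beat a carbon-oxygen single bond and a carbon-nitrogen double bond. The step should run downhill.

B: Now the calculation. How high is the saddle point?

A: What follows is electronic energy at ωB97M-V/def2-TZVP on geometries from B3LYP-D3(BJ)/def2-SVP in the gas phase wherever nothing else is named, with each barrier counted from the reactant at its lowest located minimum. The step faces a 20.7 kcal/mol barrier in electronic energy above the reactant at its lowest located minimum at ωB97M-V/def2-TZVP//B3LYP-D3(BJ)/def2-SVP in the gas phase. The blind forecast of 28.0 kcal/mol for the barrier in electronic energy above the reactant at its lowest located minimum at ωB97M-V/def2-TZVP//B3LYP-D3(BJ)/def2-SVP in the gas phase lies 7.3 kcal/mol over the calculated value.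

B: What happens when the bare electronic energy gets its thermal terms?

A: The first term is zero-point energy, the vibrational energy a molecule keeps even in its lowest state. That term yields a 20.1 kcal/mol barrier in electronic energy with zero-point energy above the reactant at its lowest located minimum at ωB97M-V/def2-TZVP//B3LYP-D3(BJ)/def2-SVP in the gas phase. Enthalpy gives a 19.7 kcal/mol barrier in enthalpy above the reactant at its lowest located minimum at ωB97M-V/def2-TZVP//B3LYP-D3(BJ)/def2-SVP in the gas phase. Free energy gives a 21.4 kcal/mol barrier in free energy (harmonic, 1 atm) above the reactant at its lowest located minimum at ωB97M-V/def2-TZVP//B3LYP-D3(BJ)/def2-SVP in the gas phase. Treating the low modes after Grimme gives a 20.7 kcal/mol barrier in free energy (low modes after Grimme, 1 atm) above the reactant at its lowest located minimum at ωB97M-V/def2-TZVP//B3LYP-D3(BJ)/def2-SVP in the gas phase.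

B: And the standard state?

A: The molar standard state brings a 21.4 kcal/mol barrier in free energy (harmonic, 1 M) above the reactant at its lowest located minimum at ωB97M-V/def2-TZVP//B3LYP-D3(BJ)/def2-SVP in the gas phase and a 20.7 kcal/mol barrier in free energy (low modes after Grimme, 1 M) above the reactant at its lowest located minimum at ωB97M-V/def2-TZVP//B3LYP-D3(BJ)/def2-SVP in the gas phase.

B: From where is all this counted?

A: So far from the reactant at its lowest located minimum. The minimum at the reactant end of the path is a starting point of its own, and it gives an 18.6 kcal/mol barrier in electronic energy above the minimum at the reactant end of the path at ωB97M-V/def2-TZVP//B3LYP-D3(BJ)/def2-SVP in the gas phase.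

B: Where does the step lead?

A: The step has a -14.3 kcal/mol reaction energy in electronic energy between the minima at the two ends of the path at B3LYP-D3(BJ)/def2-SVP in the gas phase. The same ends give a -13.0 kcal/mol reaction energy in electronic energy between the minima at the two ends of the path at ωB97M-V/def2-TZVP//B3LYP-D3(BJ)/def2-SVP in the gas phase. The separate molecules give a -11.0 kcal/mol reaction energy in electronic energy between the separate, relaxed molecules of the two sides at ωB97M-V/def2-TZVP//B3LYP-D3(BJ)/def2-SVP in the gas phase. The blind forecast of -14.0 kcal/mol for the reaction energy in electronic energy between the separate, relaxed molecules of the two sides at ωB97M-V/def2-TZVP//B3LYP-D3(BJ)/def2-SVP in the gas phase lies 3.0 kcal/mol under the calculated value.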